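Start with what sits on the reacting atoms in `[H]/[N:1]=[C:7](/C)[C@H:4](N)[O:2]O`. C7 is the imine carbon: it is doubly bonded to N1, which carries one hydrogen, and it bears a methyl group. Its neighbour C4 carries a free amino group, one hydrogen and the hydroperoxy group, attached through O2. In the product `C[C@@:7]1([O:2]O)[NH:1][C@@H:4]1N` the atoms N1, C7 and C4 make a three-membered ring, the hydroperoxy group stands on C7, and the amino group is still on C4. To get there, C4-N1 forms, C7-O2 forms and C4-O2 breaks, while C7-N1 drops to a single bond. At the transition state the reacting atoms form a ring of four atoms.

What would one expect from the drawing alone? The forecaster reasoned that the amino group on C4 should steady positive charge on that carbon as the hydroperoxy group leaves. It therefore expected the bond from C4 to O2 to stretch first, with N1 closing onto C4 only afterwards. From this the forecaster concluded that the path over the one saddle would run in two stages. The forecaster judged the step to be uphill, since an open-chain imine would turn into a small ring, and it expected a late transition state for that reason. Cutting a carbon-oxygen bond with no solvent to help, while building a small ring, should in the forecaster's view be costly.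

Now to the calculated path, walked from the reactant end. Two conventions are needed for it. For the energies, the level is B3LYP-D3(BJ)/def2-SVP in the gas phase and the energies are given in electronic energy, unless something else is named; a barrier is counted from the minimum at the reactant end of the path. For the bonds, by bond order is meant the Wiberg bond order in the IAO basis, by charge the IAO charge.

The place to look at the outset is the old link between C4 and O2, and how close O2 stands to C7. The calculation finds that at 24% of the stretch of the path in which the bonds change the electronic energy at B3LYP-D3(BJ)/def2-SVP in the gas phase is 30.4 kcal/mol above the minimum at the reactant end of the path, with C4-N1 at 2.44 Å (bond order 0.04), C7-O2 at 2.14 Å (0.13), C4-O2 at 2.04 Å (0.44).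

What to look at next is the top of the profile: where O2 stands between its two carbons there, and where N1 stands relative to C4. Here at 56% of that stretch the energy is 49.6 kcal/mol, with C4-N1 at 2.38 Å (bond order 0.14), C7-O2 at 1.73 Å (0.51), C4-O2 at 2.36 Å (0.10). This point is the saddle itself: the transition state lies at 56% of the stretch of the path in which the bonds change.

On the position of that saddle: the blind forecast that the transition state would be late does not hold: judged by how far the bond changes have come, the transition state is central.

Then the sequence of the bond changes. For the two bonds of the migrating oxygen, along the path C7-O2 lags behind C4-O2. For the two new bonds, along the path C7-O2 changes before C4-N1. The blind forecast that C4-O2 would change before C4-N1 along the path holds: along the path C4-N1 lags behind C4-O2.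

As for the shape of the profile, the forecast that the path would run in two stages does not hold: the path runs in one stage.

How high is the climb? The path's own top corresponds to a 49.6 kcal/mol barrier in electronic energy above the minimum at the reactant end of the path at B3LYP-D3(BJ)/def2-SVP in the gas phase. A single-point energy on the same geometries yields a 52.7 kcal/mol barrier in electronic energy above the minimum at the reactant end of the path at ωB97M-V/def2-TZVP//B3LYP-D3(BJ)/def2-SVP in the gas phase. Regarding the height, the blind forecast of 38.0 kcal/mol for the barrier in electronic energy above the minimum at the reactant end of the path at B3LYP-D3(BJ)/def2-SVP in the gas phase lies 11.6 kcal/mol under the calculated value.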